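`C[C@@H](c1ccccc1F)[CH:9]=[O+:5][BH3-:8]`

The bond to be made is H8-C9 and the bond to be broken is B8-H8, in the step `C[C@@H](c1ccccc1F)[CH:9]=[O+:5][BH3-:8]>>C[C@@H](c1ccccc1F)[CH2:9][O:5][BH2:8]`. In the reactant, H8 stands on B8, B8 is bonded to O5, and O5 is joined to C9 by a double bond, with a formal positive charge on O5 and a formal negative charge on B8. In the product, the former H8 stands on C9 and neither formal charge remains. C9-O5 drops to a single bond in the same step. The carbon next to C9 bears a methyl group and a fluorinated benzene ring, and it is drawn alike on both sides.

The step drawn here, read from left to right, is a hydride shift from boron to carbon in the Lewis adduct of a borane and a carbonyl compound.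

The saddle point and the minima on both sides were optimised at B3LYP-D3(BJ)/def2-SVP, and every other level here is a single point on those geometries. What barrier does the step carry at the geometry's own level? What do the other levels give on the same structures, and by how much does each differ from the geometry's own level?

The setting, unless another is named: electronic energy, B3LYP-D3(BJ)/def2-SVP, the gas phase, with a barrier measured from the reactant at its lowest located minimum. On that footing the step costs a 16.1 kcal/mol barrier above the reactant at its lowest located minimum, in electronic energy at B3LYP-D3(BJ)/def2-SVP in the gas phase. The first single point gives a 17.0 kcal/mol barrier above the reactant at its lowest located minimum, in electronic energy at B3LYP/6-31G(d)//B3LYP-D3(BJ)/def2-SVP in the gas phase. The next two levels share a functional and differ in basis set. One of them assigns the step a 15.0 kcal/mol barrier above the reactant at its lowest located minimum, in electronic energy at M06-2X/6-31G(d)//B3LYP-D3(BJ)/def2-SVP in the gas phase. The other assigns it a 13.9 kcal/mol barrier above the reactant at its lowest located minimum, in electronic energy at M06-2X/6-311+G(d,p)//B3LYP-D3(BJ)/def2-SVP in the gas phase. The last two levels share a basis set and differ in functional. One of these yields a 14.3 kcal/mol barrier above the reactant at its lowest located minimum, in electronic energy at ωB97X-D/def2-TZVP//B3LYP-D3(BJ)/def2-SVP in the gas phase. The other yields a 14.1 kcal/mol barrier above the reactant at its lowest located minimum, in electronic energy at ωB97M-V/def2-TZVP//B3LYP-D3(BJ)/def2-SVP in the gas phase.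

The same structures also describe the whole step, from the boron-bound H8 of the reactant to the carbon-bound H8 of the product. The geometry's own level assigns it a -38.3 kcal/mol reaction energy between the reactant and the product, each at its lowest located minimum, in electronic energy at B3LYP-D3(BJ)/def2-SVP in the gas phase. Beside it stands a -36.7 kcal/mol reaction energy between the reactant and the product, each at its lowest located minimum, in electronic energy at B3LYP/6-31G(d)//B3LYP-D3(BJ)/def2-SVP in the gas phase. The pair that shares a functional carries a -41.3 kcal/mol reaction energy between the reactant and the product, each at its lowest located minimum, in electronic energy at M06-2X/6-31G(d)//B3LYP-D3(BJ)/def2-SVP in the gas phase and a -41.9 kcal/mol reaction energy between the reactant and the product, each at its lowest located minimum, in electronic energy at M06-2X/6-311+G(d,p)//B3LYP-D3(BJ)/def2-SVP in the gas phase. The pair that shares a basis set carries a -38.6 kcal/mol reaction energy between the reactant and the product, each at its lowest located minimum, in electronic energy at ωB97X-D/def2-TZVP//B3LYP-D3(BJ)/def2-SVP in the gas phase and a -38.7 kcal/mol reaction energy between the reactant and the product, each at its lowest located minimum, in electronic energy at ωB97M-V/def2-TZVP//B3LYP-D3(BJ)/def2-SVP in the gas phase.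

Now the shifts against the geometry's own level. In electronic energy in the gas phase, the change from B3LYP-D3(BJ)/def2-SVP to B3LYP/6-31G(d)//B3LYP-D3(BJ)/def2-SVP moves the barrier, counted from the reactant at its lowest located minimum, by 0.9 kcal/mol: the two values count as about the same. Next, in electronic energy in the gas phase, the change from B3LYP-D3(BJ)/def2-SVP to M06-2X/6-311+G(d,p)//B3LYP-D3(BJ)/def2-SVP lowers the barrier, counted from the reactant at its lowest located minimum, by 2.2 kcal/mol. Then, in electronic energy in the gas phase, the change from B3LYP-D3(BJ)/def2-SVP to ωB97X-D/def2-TZVP//B3LYP-D3(BJ)/def2-SVP lowers the barrier, counted from the reactant at its lowest located minimum, by 1.8 kcal/mol. Finally, in electronic energy in the gas phase, the change from B3LYP-D3(BJ)/def2-SVP to ωB97M-V/def2-TZVP//B3LYP-D3(BJ)/def2-SVP lowers the barrier, counted from the reactant at its lowest located minimum, by 2.0 kcal/mol.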